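The bonds to be made and broken stand in the reaction as drawn, `CC[S@:6](=O)C(F)F.C[C:7](=[O:5])[O:2][OH:1]>>CC[S@:6](=O)(C(F)F)=[O:1].C[C:7]([OH:5])=[O:2]`: S6-O1 and H1-O5 form, while O1-H1 and O1-O2 break. Sulfur S6 carries an ethyl group, a difluoromethyl group and one oxygen on the left, and it takes on O1 as a second oxygen on the right. The peracid gives up O1, and H1 ends on O5, the oxygen drawn double to C7 on the left, while O2 stays on C7. In the drawn acid, C7-O5 drops to a single bond and O2-C7 rises to a double bond. The step drawn here, read from left to right, is an oxidation of a sulfoxide to a sulfone by a peracid. The barrier is computed for the neutral sulfoxide and the neutral peracid in the gas phase, so it gives no rate, and this step alone does not show how a sulfoxide compares with its sulfide.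

How high is the saddle point that joins these structures? How far does its height move from one kind of energy to the next, and how far from one level of theory to another?

In what comes, barriers are counted from the separated molecules; unless something else is named they are given in electronic energy, in the gas phase, at ωB97M-V/def2-TZVP//B3LYP-D3(BJ)/def2-SVP. For this step the calculation arrives at a barrier in electronic energy above the separated molecules at ωB97M-V/def2-TZVP//B3LYP-D3(BJ)/def2-SVP in the gas phase that comes to 21.0 kcal/mol. The first correction to the bare electronic energy is the zero-point energy, and the step then has a barrier in electronic energy with zero-point energy above the separated molecules at ωB97M-V/def2-TZVP//B3LYP-D3(BJ)/def2-SVP in the gas phase that comes to 20.9 kcal/mol. Enthalpy is the next kind, with a barrier in enthalpy above the separated molecules at ωB97M-V/def2-TZVP//B3LYP-D3(BJ)/def2-SVP in the gas phase that comes to 21.0 kcal/mol. Free energy comes next, with a barrier in free energy (harmonic, 1 atm) above the separated molecules at ωB97M-V/def2-TZVP//B3LYP-D3(BJ)/def2-SVP in the gas phase that comes to 32.0 kcal/mol. Counted as a shift, at B3LYP-D3(BJ)/def2-SVP in the gas phase, free energy (harmonic, 1 atm) in place of electronic energy raises the barrier, counted from the separated molecules, by 11.0 kcal/mol.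

The treatment of low modes after Grimme gives each vibration an entropy between that of a harmonic oscillator and that of a free rotor, closer to the rotor the softer the vibration, while zero-point energy and enthalpy stay harmonic. With that treatment the step has a barrier in free energy (low modes after Grimme, 1 atm) above the separated molecules at ωB97M-V/def2-TZVP//B3LYP-D3(BJ)/def2-SVP in the gas phase that comes to 33.5 kcal/mol. The standard state remains as the last choice of this kind. Harmonic free energy at the other standard state gives a barrier in free energy (harmonic, 1 M) above the separated molecules at ωB97M-V/def2-TZVP//B3LYP-D3(BJ)/def2-SVP in the gas phase that comes to 30.2 kcal/mol. The low-mode treatment at that standard state gives a barrier in free energy (low modes after Grimme, 1 M) above the separated molecules at ωB97M-V/def2-TZVP//B3LYP-D3(BJ)/def2-SVP in the gas phase that comes to 31.6 kcal/mol.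

The geometries now stay as they are, and what varies next is the level of theory. Side by side, on the geometries optimised at B3LYP-D3(BJ)/def2-SVP, the saddle point's and those of the minima on both sides, the barrier in electronic energy above the separated molecules in the gas phase comes to 8.1 kcal/mol at B3LYP-D3(BJ)/def2-SVP, 11.5 kcal/mol at B3LYP/6-31G(d), 24.5 kcal/mol at M06-2X/def2-TZVP and 21.0 kcal/mol at ωB97M-V/def2-TZVP. Taken as shifts, with B3LYP-D3(BJ)/def2-SVP as the reference, B3LYP/6-31G(d)//B3LYP-D3(BJ)/def2-SVP gives a barrier, counted from the separated molecules, that is 3.4 kcal/mol higher, in electronic energy in the gas phase, and with B3LYP-D3(BJ)/def2-SVP as the reference, M06-2X/def2-TZVP//B3LYP-D3(BJ)/def2-SVP gives a barrier, counted from the separated molecules, that is 16.4 kcal/mol higher, in electronic energy in the gas phase.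

Where does the step lead? The path has a reaction energy of -59.2 kcal/mol in electronic energy between the minima at the two ends of the path at B3LYP-D3(BJ)/def2-SVP in the gas phase. The step shows a reaction energy of -73.9 kcal/mol in electronic energy between the minima at the two ends of the path at ωB97M-V/def2-TZVP//B3LYP-D3(BJ)/def2-SVP in the gas phase.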